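`Cl[C:4]#[CH:6].C[B:3](Cl)[Cl:8]`

Read from the structures, the alkyne carries a chlorine on C4 and a hydrogen on C6, while boron B3 carries a methyl group and two chlorines: `Cl[C:4]#[CH:6].C[B:3](Cl)[Cl:8]>>C[B:3](Cl)/[CH:6]=[C:4](/Cl)[Cl:8]`. As drawn, from left to right, this step is a haloboration of an alkyne, boron and the halogen adding to one side over four centres. The left side holds two molecules. The first, `Cl[C:4]#[CH:6]`, is a terminal alkyne with a triple bond between C4 and C6. The second, `C[B:3](Cl)[Cl:8]`, is a borane with three-coordinate boron, and Cl8 is one of its two chlorines. The right side holds one molecule, `C[B:3](Cl)/[CH:6]=[C:4](/Cl)[Cl:8]`, a borane with an alkenyl group on boron. Two bonds are new on that side: C6-B3 and C4-Cl8. One bond is gone: B3-Cl8. Cl8 passes from B3 to C4. The C6-C4 link, drawn triple on the left, is drawn double on the right. C4 now bears two chlorines, and C6 bears boron and a hydrogen.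

All energies are electronic energies in the gas phase; both levels are run on one set of geometries, from B3LYP-D3(BJ)/def2-SVP; by reaction energy is meant the difference between the separate, relaxed molecules of the two sides. This step's reaction energy is -25.4 kcal/mol at B3LYP-D3(BJ)/def2-SVP and -22.0 kcal/mol at ωB97M-V/def2-TZVP: the reaction energy shifts by +3.4 kcal/mol. Within the class, over 62 counted steps, shifts run from +2.6 kcal/mol to +4.3 kcal/mol in eight cases of ten, with a median of +3.8 kcal/mol; this step, one of those counted, lies inside that span. For a further step of this class, the reaction energy at ωB97M-V/def2-TZVP is estimated as the one at B3LYP-D3(BJ)/def2-SVP plus 3.8 kcal/mol, with a margin of 1.2 kcal/mol (how far the span above reaches from its median); what the margin covers is the shift's spread among the counted steps, not the error of either level. On this step: -25.4 kcal/mol plus 3.8 kcal/mol gives -21.6 kcal/mol, against -22.0 kcal/mol at ωB97M-V/def2-TZVP, 0.4 kcal/mol away, inside the margin.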